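`FC(F)(F)/[CH:2]=[CH:8]/[CH:5]=[CH2:4].O=C1OC[CH:7]=[CH:3]1`

Two carbon-carbon bonds have to be made in this step, C4-C7 and C2-C3, and none is broken outright. The diene `FC(F)(F)/[CH:2]=[CH:8]/[CH:5]=[CH2:4]` carries a trifluoromethyl group on C2 and ends in a methylene group at C4. Its partner `O=C1OC[CH:7]=[CH:3]1` is an unsaturated five-membered lactone in which C3 is bonded to the carbonyl carbon and C7 to the ring methylene group next to the oxygen. As the new bonds close, C4-C5 drops to a single bond, C8-C2 drops to a single bond, and C7-C3 drops to a single bond, while C5-C8 rises to a double bond. The product `O=C1OC[C@@H:7]2[CH2:4][CH:5]=[CH:8][C@H:2](C(F)(F)F)[C@H:3]12` thus holds a new cyclohexene ring that shares the C7-C3 edge with the lactone, and C2, C3 and C7 have become stereocentres. At the saddle point the reacting atoms form a ring of six atoms, and the approach is endo.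

An energy is only meaningful once its convention is fixed, and here the level is B3LYP-D3(BJ)/def2-SVP in the gas phase and the energies are given in electronic energy, unless something else is named; a barrier is counted from the separated molecules. The geometries of the saddle point, of the two reactants and of the product were all optimised at that level; every other level enters as a single point on those same structures. How high does the saddle point lie at the geometry's own level? The answer of the calculation is a barrier of 14.1 kcal/mol in electronic energy above the separated molecules at B3LYP-D3(BJ)/def2-SVP in the gas phase. What does the closure of the two bonds return? The product side is reached with a reaction energy in electronic energy between the separate, relaxed molecules of the two sides at B3LYP-D3(BJ)/def2-SVP in the gas phase that comes to -39.9 kcal/mol.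

How far do these two numbers depend on the level chosen for the single point? The levels are taken by name, one after another. With the next level in the series the computed result is a barrier of 19.0 kcal/mol in electronic energy above the separated molecules at M06-2X/6-311+G(d,p)//B3LYP-D3(BJ)/def2-SVP in the gas phase, and going from B3LYP-D3(BJ)/def2-SVP to M06-2X/6-311+G(d,p)//B3LYP-D3(BJ)/def2-SVP, in electronic energy in the gas phase, raises the barrier, counted from the separated molecules, by 4.9 kcal/mol. For the step as a whole this level yields a reaction energy in electronic energy between the separate, relaxed molecules of the two sides at M06-2X/6-311+G(d,p)//B3LYP-D3(BJ)/def2-SVP in the gas phase that comes to -39.8 kcal/mol.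

Another level comes next, and the single point delivers a barrier of 21.4 kcal/mol in electronic energy above the separated molecules at M06-2X/def2-TZVP//B3LYP-D3(BJ)/def2-SVP in the gas phase. Against the geometry's own level, going from B3LYP-D3(BJ)/def2-SVP to M06-2X/def2-TZVP//B3LYP-D3(BJ)/def2-SVP, in electronic energy in the gas phase, raises the barrier, counted from the separated molecules, by 7.3 kcal/mol. The energy balance of the step is then a reaction energy in electronic energy between the separate, relaxed molecules of the two sides at M06-2X/def2-TZVP//B3LYP-D3(BJ)/def2-SVP in the gas phase that comes to -37.0 kcal/mol.

The remaining level of the series leads to a barrier of 21.8 kcal/mol in electronic energy above the separated molecules at ωB97X-D/6-311+G(d,p)//B3LYP-D3(BJ)/def2-SVP in the gas phase. Its balance between the two sides is a reaction energy in electronic energy between the separate, relaxed molecules of the two sides at ωB97X-D/6-311+G(d,p)//B3LYP-D3(BJ)/def2-SVP in the gas phase that comes to -39.8 kcal/mol. As for the distance from the starting value, going from B3LYP-D3(BJ)/def2-SVP to ωB97X-D/6-311+G(d,p)//B3LYP-D3(BJ)/def2-SVP, in electronic energy in the gas phase, raises the barrier, counted from the separated molecules, by 7.7 kcal/mol.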